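Which bonds have to be made and which broken, by atom label, in `CO[c:2]1[cH:3][cH:6][cH:1]c(=O)[o:8]1.CO[C:9]#[CH:5]>>CO[C@@:2]12[CH:3]=[CH:6][C@@H:1](C(=O)[O:8]1)[C:9](OC)=[CH:5]2`?

As drawn, from left to right, this step is a Diels-Alder reaction of a 2-pyrone with an alkyne.

Two bonds form, C1-C9 and C2-C5, and none breaks. The left side has two molecules. One is a six-membered ring made of C2, C3, C6, C1, a carbonyl carbon and the ring oxygen O8. Written with localised double bonds, this ring has them at C3-C2 and C1-C6. C2 sits between C3 and O8 and bears a methoxy group, while C1 sits between C6 and the carbonyl carbon and bears one hydrogen. The other molecule is a terminal alkyne, with a methoxy group on C9 and one hydrogen on C5. The right side is a single bicyclic molecule. C1 and C2 are its bridgeheads, linked by three bridges of two atoms each: C6 and C3; C9 and C5; the carbonyl carbon and O8. In this product, C3-C2 drops to a single bond and C1-C6 drops to a single bond. C6-C3 rises to a double bond, and C9-C5 drops from a triple to a double bond. C2 now has C5 as its fourth partner.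

By reaction energy is meant the difference between the separate, relaxed molecules of the two sides; the geometries come from B3LYP-D3(BJ)/def2-SVP and stay the same at both levels; electronic energies in the gas phase are used throughout.

For this step the calculation gives a reaction energy of -40.6 kcal/mol at M06-2X/def2-TZVP and of -46.1 kcal/mol at ωB97M-V/def2-TZVP; the shift is -5.5 kcal/mol.

Within the class, over 389 counted steps, the same change of level shifts the reaction energy by -4.9 kcal/mol in the median, by -5.9 kcal/mol to -4.3 kcal/mol in eight of ten; this step is among those counted and lies inside that span.

For a further step in this class, the reaction energy at ωB97M-V/def2-TZVP is estimated as the one at M06-2X/def2-TZVP less 4.9 kcal/mol; 1.0 kcal/mol is the margin (how far that span reaches from its median); the margin is on the shift between the two levels alone, not on how accurate either level is.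

Applied to this step, the rule turns -40.6 kcal/mol into -45.5 kcal/mol (less 4.9 kcal/mol); the calculation at ωB97M-V/def2-TZVP has -46.1 kcal/mol; the two values lie 0.6 kcal/mol apart, inside the margin.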